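Look at the groups that sit on the reacting atoms as drawn: `F[C:2]([CH:5]=[C:1]=[O:7])=[O:4].C[C:9]#[C:8]C>>C[c:9]1[o:4][c:2](F)[cH:5][c:1](=[O:7])[c:8]1C`. As drawn, from left to right, this step is a [4+2] cycloaddition of an alpha-oxoketene with an alkyne to a 4H-pyran-4-one. What do you have on the left? In `[O:7]=[C:1]=[CH:5][C:2](=[O:4])F`, C1 is the central carbon of the ketene unit, doubly bonded to O7 and to C5, and C5 carries one hydrogen. C5 is joined to C2, a carbonyl carbon that bears fluorine and the double bond to O4. And the other molecule? `C[C:9]#[C:8]C` is the alkyne: C9 and C8 are the two carbons of the triple bond, and each carries one methyl group. Which bonds must form? Two, O4-C9 and C1-C8, and they close a six-membered ring. What becomes of the bonds in between? C2-C5 rises to a double bond, O4-C2 drops to a single bond, C5-C1 drops to a single bond, and the triple bond C9-C8 becomes a double bond. In `C[c:9]1[o:4][c:2](F)[cH:5][c:1](=[O:7])[c:8]1C`, O4 is the ring oxygen between C2 and C9, and C1 is the ring carbon between C5 and C8, with O7 as its carbonyl oxygen. Each barrier stands above the separated molecules; the geometries are those optimised in the gas phase, and a solvent model enters by single-point energies on them; the barriers told here are electronic energies, all at B3LYP-D3(BJ)/def2-SVP. This step's barrier is 13.3 kcal/mol in the gas phase and 13.1 kcal/mol in a conductor-like polarizable continuum model of toluene; the shift with the change of medium is -0.2 kcal/mol. In the class as counted, 277 steps, the shift of the barrier has +1.4 kcal/mol as its median and +0.8 kcal/mol to +1.8 kcal/mol as the span of eight in ten; this step is one of the counted; it lies below that span. For a further step that belongs to this class, the barrier in the conductor-like model of toluene is estimated as the one in the gas phase plus 1.4 kcal/mol, the margin being 0.6 kcal/mol, the span's greatest distance from the median; the margin speaks of the shift alone and leaves open whether the continuum model is right. Taking this step as the case, 13.3 kcal/mol plus 1.4 kcal/mol is 14.7 kcal/mol, beside 13.1 kcal/mol computed in the conductor-like model of toluene; the two lie 1.6 kcal/mol apart, outside the margin; the barrier in the gas phase, left as it is, lies 0.2 kcal/mol from the value computed in the conductor-like model of toluene: nearer than the rule's estimate. B3LYP-D3(BJ)/def2-SVP puts this step's gas-phase barrier too low: on the same geometries ωB97M-V/def2-TZVP gives 20.7 kcal/mol.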